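`C[CH:1]=[C:5]=O.O=[N+]([O-])c1cccc([CH:8]=[O:4])c1`

Groups on the reacting atoms come before anything else. On the ketene side, C1 carries a methyl group and one hydrogen, and its neighbour C5 carries the ketene oxygen and nothing further. On the aldehyde side, C8 carries one hydrogen and an aryl ring, and O4 is the carbonyl oxygen, with no substituent of its own. The aryl ring is a benzene ring with a nitro group meta to the ring carbon joined to C8.

Written out with labels, the step runs `C[CH:1]=[C:5]=O.O=[N+]([O-])c1cccc([CH:8]=[O:4])c1>>C[C@H:1]1[C:5](=O)[O:4][C@@H:8]1c1cccc([N+](=O)[O-])c1`.

The step drawn here, read from left to right, is a [2+2] cycloaddition of a ketene with a carbonyl compound to a beta-lactone.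

Now the bookkeeping, atom by atom. The ketene brings a chain of C1, C5 and the ketene oxygen, joined by two double bonds in a row, with C5 in the middle. The aldehyde brings its double bond between C8 and O4. Two bonds form. C1-C8 joins the methyl-bearing ketene carbon to the aldehyde carbon, and C5-O4 joins the central ketene carbon to the aldehyde oxygen. Nothing is drawn as broken outright: C1-C5 drops to a single bond, and C8-O4 drops to a single bond. The oxygen on C5 stays in place and becomes the carbonyl oxygen of the lactone.

Walking round the new connections goes from C1 to C5, from C5 to O4, from O4 to C8, and from C8 back to C1. The product `C[C@H]1C(=O)O[C@@H]1c1cccc([N+](=O)[O-])c1` has a four-membered ring.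

Counting neighbours is a useful check. C1 goes from three neighbours to four: the methyl carbon, its hydrogen, C5 and C8. C8 also goes from three to four: its hydrogen, the aryl ring, O4 and C1. C5 goes from two to three, and O4 from one to two. In the product the methyl group and the aryl ring sit on neighbouring ring carbons, C1 and C8, and both of these carbons are drawn as stereocentres. The nitro group and the benzene ring stay as they are, since none of the four changing bonds touches them.

Those four bond changes are what the path from the saddle point down to both ends has to carry.

Counted from the complex of the two partners, the energies are electronic, at B3LYP-D3(BJ)/def2-SVP in the gas phase; how far a bond has come is measured by the share made of its change in Wiberg bond order from end to end of the path.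

The barrier comes to 22.0 kcal/mol, the reaction energy to -24.7 kcal/mol.

At the saddle point C1-C8 measures 2.55 Å (bond order 0.25) and C5-O4 measures 1.64 Å (bond order 0.57).

40%: so far, on the mean, the two forming bonds have come at the saddle point; over 342 steps of the class, computed alike, the median is 34%, and the middle eight tenths run from 29% to 41%: this step lies at the upper edge of that span, within a point of its end.

Cut in two at their median reaction energy, -30.7 kcal/mol, these steps part so: the more downhill half has its saddle points at a median of 32%, the other half at 36%: 4 points apart, the more downhill half the less far along, but step by step the tie is weak (a correlation of +0.33 between reaction energy and progress; under +0.50): in this class the two halves do not part clearly; this step is of the less downhill half.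

Three classes computed alike, in the order of their median reaction energies, each with that median and with the median of how far the bonds have come at its saddle points: a 1,3-dipolar cycloaddition of a nitrile oxide to an alkene, 1,461 steps: -34.6 kcal/mol, 26%; this step's class, 342 steps: -30.7 kcal/mol, 34%; a four-electron ring opening of a 1-azetine, 284 steps: -6.2 kcal/mol, 46%.

On a next step of this step's class allow for 7 points to either side of the class's median: eight of ten or more of its steps lie within that. At the more reliable ωB97M-V/def2-TZVP the median reaction energy for the 1,3-dipolar cycloaddition of a nitrile oxide to an alkene would be about -45 kcal/mol in place of -34.6 kcal/mol.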